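The discussion concerns a single step on a single calculated path. The forecaster could see the structures, the bonds that change, the level and the medium, but it could see no number of the calculation. The step as drawn is `[H]/N=[CH:7]/[C:8](=C)/[CH:4]=[N:3]/N>>[H]/N=[CH:7]/[N:3](N)[CH:4]=[C:8]=C`. In the reactant, C8 carries C7, C4 and a methylene end. C7 bears an imine nitrogen, C4 is double-bonded to N3, and N3 bears an amino group. In the product, N3 bears the amino group, C7 and C4, while C4, C8 and the methylene carbon make up an allene. C7 keeps its imine nitrogen throughout. C7-N3 forms and C8-C7 breaks in the same step; C8-C4 rises to a double bond and C4-N3 drops to a single bond. The reacting atoms C7, C8, C4 and N3 form a ring of four atoms at the transition state.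

The forecaster pictured a shift of C7 from C8 to N3 across the three-atom unit C8, C4, N3. The forecaster reasoned that a one-step migration would have to break a full carbon-carbon sigma bond while the new carbon-nitrogen bond was only partly made, and it reasoned that this would fix the height of the barrier. The forecaster expected the product to lie above the reactant, since it would trade two imines cross-conjugated through an alkene for an allene and an amidine-type unit. The forecaster concluded that the transition state should be late, with C7-N3 fairly well formed and C8-C7 considerably stretched. Both partial bonds were expected to be close to each other in length, with C7-N3 a little shorter than C8-C7.

What follows is electronic energy at B3LYP-D3(BJ)/def2-SVP in the gas phase wherever nothing else is named, with each barrier counted from the minimum at the reactant end of the path. For this shift the calculation gives a 68.8 kcal/mol barrier in electronic energy above the minimum at the reactant end of the path at B3LYP-D3(BJ)/def2-SVP in the gas phase. The blind forecast of 42.0 kcal/mol for the barrier in electronic energy above the minimum at the reactant end of the path at B3LYP-D3(BJ)/def2-SVP in the gas phase lies 26.8 kcal/mol under the calculated value. Between reactant and product lies a 17.3 kcal/mol reaction energy in electronic energy between the minima at the two ends of the path at B3LYP-D3(BJ)/def2-SVP in the gas phase. The path has a single stage.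

The geometry comes next, beginning with the new bond, which has its reference in C7-N3 at 1.38 Å at the product end of the path. The optimised structure of the saddle has C7-N3 at 1.54 Å at the transition state. The forecast of 1.95 Å for C7-N3 is 0.41 Å longer than the calculated value. The bond that breaks enters the step as C8-C7 at 1.49 Å at the reactant end of the path. In the computed saddle structure it stands as C8-C7 at 1.81 Å at the transition state. The forecast of 2.10 Å for C8-C7 is 0.29 Å longer than the calculated value.

Lengths can be set beside electron counts between the atoms. The bond orders are of Wiberg's kind, in the IAO basis and the charges are IAO charges. The two bonds that form and break appear as C7-N3 with a bond order of 0.78 at the transition state and C8-C7 with a bond order of 0.60. The two other bonds among the reacting atoms carry C8-C4 with a bond order of 1.31 and C4-N3 with a bond order of 1.46. The nitrogen under attack goes from N3 with a charge of -0.16 e at the reactant end of the path to N3 with a charge of 0.04 e at the transition state. The migrating carbon goes from C7 with a charge of 0.04 e at the reactant end of the path to C7 with a charge of 0.09 e at the transition state.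

How far each bond has come can then be stated directly: C7-N3 has made 68% of its change in bond order, and C8-C7 has made 42% of its change in bond order. At the transition state, C8-C7 is less advanced than C7-N3. On average the two forming and breaking bonds stand at 55% of their change in bond order at the transition state. As to the look of the saddle region, the blind forecast that the transition state would be late does not hold: the transition state is central.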